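At the reactant end of the path stand two partners, the azide `[N-]=[N+]=Nc1cccc(Cl)c1` and the alkene `C=CC(=O)C(F)(F)F`. With the atoms labelled, the step is drawn as `Clc1cccc([N:9]=[N+:5]=[N-:1])c1.O=C(C(F)(F)F)[CH:7]=[CH2:4]>>O=C(C(F)(F)F)[C@@H:7]1[N:9](c2cccc(Cl)c2)[N:5]=[N:1][CH2:4]1`. The step drawn here, read from left to right, is a 1,3-dipolar cycloaddition of an azide to an alkene. In the azide, the chain of three nitrogen atoms runs N9, N5, N1: N9 carries the aromatic ring, on which the chlorine stands meta to the azide group; N5 carries the formal positive charge; and N1, at the open end of the chain, carries the formal negative charge. In the alkene, the double bond C7-C4 joins a methylene end, C4, to C7, which carries one hydrogen and a carbonyl group, and the carbonyl carbon in turn bears the trifluoromethyl group. Reading the two sides of the arrow, two bonds form, N9-C7 and N1-C4. They close a five-membered ring made of C7, N9, N5, N1 and C4, in which N9 keeps the aromatic ring and C7 keeps the carbonyl group. N9-N5 drops to a single bond, and C7-C4 drops to a single bond. In the ring as drawn, N5 and N1 are joined by a double bond, and the drawn product has no formal charges. By bond order is meant the Wiberg bond order in the IAO basis. Here the level is B3LYP-D3(BJ)/def2-SVP in the gas phase, energies are told in electronic energy and a barrier is measured from the complex of the two partners, save where something else is named. The path has a single stage. The two pairs of atoms to watch are N9 with C7 and N1 with C4. In the calculation, at 3% of the stretch of the path in which the bonds change, the electronic energy at B3LYP-D3(BJ)/def2-SVP in the gas phase is 6.9 kcal/mol above the complex of the two partners, with N9-C7 at 2.58 Å (bond order 0.05), N1-C4 at 2.52 Å (0.08). Where does the transition state lie? The transition state lies at 46% of the stretch of the path in which the bonds change. How high does it stand? The calculation gives a barrier of 17.5 kcal/mol at B3LYP-D3(BJ)/def2-SVP in the gas phase, in electronic energy, above the complex of the two partners. Beside it stands a barrier of 22.0 kcal/mol at ωB97M-V/def2-TZVP//B3LYP-D3(BJ)/def2-SVP in the gas phase, in electronic energy, above the complex of the two partners. How far have the bond changes come there? Judged by how far the bond changes have come at the transition state, 39% on average (under 40% early, over 60% late), the transition state is early; the per cent of the stretch says where it lies on the way, which is another measure. At the transition state the reacting atoms form a ring of five atoms, and the shape is s-trans: the carbonyl group on C7 has its oxygen on the side of its bond to C7 away from the double bond C7-C4. The atoms to read again are N9, C7, N1 and C4. The computed path then has it that at 76% of the stretch of the path in which the bonds change, the electronic energy at B3LYP-D3(BJ)/def2-SVP in the gas phase is 7.2 kcal/mol above the complex of the two partners, with N9-C7 at 1.91 Å (bond order 0.62), N1-C4 at 1.56 Å (0.89). The path goes on beyond the point at 76% of that stretch: the energy there is still 22.7 kcal/mol above the minimum at the product end of the path. The step has a reaction energy of -15.5 kcal/mol at B3LYP-D3(BJ)/def2-SVP in the gas phase, in electronic energy, between the minima at the two ends of the path.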